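The bonds at stake in `Clc1cccc([C@@:9]23[CH:7]=[CH:6][C@@H:1]([CH:11]=[CH:8]2)[CH2:10][CH2:3]3)c1>>Clc1cccc(-[c:9]2[cH:7][cH:6][cH:1][cH:11][cH:8]2)c1.[CH2:10]=[CH2:3]` are C9-C3 and C1-C10, which break, and no bond has to be made between atoms that stand apart in the reactant. The step drawn here, read from left to right, is a retro-Diels-Alder loss of an alkene from a bicyclooctadiene to an arene.

The reactant `Clc1cccc([C@:9]23[CH:8]=[CH:11][C@H:1]([CH:6]=[CH:7]2)[CH2:10][CH2:3]3)c1` has two bridgehead carbons, C9 and C1, joined by three bridges of two carbons each. One bridge is C7 and C6, with a double bond between them; another is C8 and C11, likewise with a double bond; the third is the saturated pair C3 and C10. Any two of these bridges close a six-membered ring with the bridgeheads. The ring that stays is the one of C9, C7, C6, C1, C11 and C8, and the saturated bridge is the part that leaves.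

With C9-C3 and C1-C10 gone, C3 and C10 are two methylene ends joined to each other, and C10-C3 rises to a double bond: this pair is the ethene `C=C`. In the ring that stays, C9-C7, C9-C8, C6-C1 and C1-C11, single bonds in the reactant, gain double-bond character. C7-C6 and C11-C8, double bonds in the reactant, give up part of theirs. All six end as bonds of the new arene ring in `Clc1cccc(-c2ccccc2)c1`.

The two breaking bonds start from bridgeheads that carry different things. C9 bears a meta-chlorophenyl group and no hydrogen; C1 bears one hydrogen. At the other end of each breaking bond stands a methylene carbon, C3 or C10, with two hydrogens and no substituent. C7, C6, C8 and C11 each bear one hydrogen; C7 and C8 stand next to the aryl-bearing C9, while C6 and C11 stand next to C1. The chlorine sits on the aryl ring, meta to the carbon bound to C9, and that ring is drawn the same on both sides of the reaction. Its bond to C9 stays in place and becomes the link between the two rings of the biaryl product, where C1 stands para to it.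

How far have C9-C3 and C1-C10 come at the saddle point, and where does this step stand among its like?

A bond's progress is the share made of its change in Wiberg bond order from end to end of the path; the energies, electronic, in the gas phase, at B3LYP-D3(BJ)/def2-SVP, count from the minimum at the reactant end of the path. The barrier comes to 25.6 kcal/mol, the reaction energy to -12.5 kcal/mol. The saddle point has C9-C3 at 2.16 Å (bond order 0.44) and C1-C10 at 2.02 Å (bond order 0.52). There the two breaking bonds have come 49% of their way on the mean; in its class, 43 steps computed alike, the median is 50% and eight of ten lie between 49% and 50%: this step lies at the lower edge of that span. Up to a reaction energy of -10.3 kcal/mol, their median, these steps make up the more downhill half, with saddle points at a median of 49%; the other half at 50%: in this class the two halves do not part clearly; this step is of the more downhill half. Its class beside two others computed alike, in the order of their median reaction energies; each gives that median and the median of how far the bonds have come at the saddle points: a 1,3-dipolar cycloaddition of an azimine to an alkyne, 158 steps: -51.5 kcal/mol, 30%; this step's class, 43 steps: -10.3 kcal/mol, 50%; a 1,3-shift of a silyl group from nitrogen to oxygen, 46 steps: +9.2 kcal/mol, 51%. With the geometries unchanged, a better level, ωB97M-V/def2-TZVP, gives this step a barrier of 32.7 kcal/mol and a reaction energy of -6.6 kcal/mol. At ωB97M-V/def2-TZVP the median reaction energy for this step's class would be about -5 kcal/mol in place of -10.3 kcal/mol.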